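Student: Which bonds change in this step, and what becomes of its barrier between two kinds of calculation?

Tutor: Start with the groups that sit on the reacting atoms in the step as drawn, `CC(C)C[C-:4]([CH:6]=[CH2:3])[N+:1]#[C:7]C>>CC(C)C[C:4]1=[CH:6][CH2:3][C:7](C)=[N:1]1`. As drawn, from left to right, this step is a 1,5-electrocyclisation of a C-vinyl nitrile ylide. In the reactant, C4 carries the formal negative charge and has three neighbours: an isobutyl group, the vinyl group and N1. N1 carries the formal positive charge and a triple bond to C7. C7 bears a methyl group and has no other neighbour besides N1. The vinyl group is made of C6, which bears one hydrogen, and C3, a terminal methylene with two hydrogens. Follow the atoms in a line and you read C3, C6, C4, N1, C7: a chain of five atoms, open at both ends, with the nitrogen inside it, bonded to C4 and C7. The isobutyl group and the methyl group are substituents on that line, one on C4 and one on C7. The two ends of the line, C3 and C7, are the atoms that meet.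

One bond forms: C7-C3. C4-C6 rises to a double bond. C6-C3 drops to a single bond. Nothing breaks as drawn. The product has a new five-membered ring of N1, C4, C6, C3 and C7, and it carries no formal charges. C3 is now a ring methylene bonded to C6 and C7, C7 bears the methyl group and a double bond to the nitrogen, and C4 bears the isobutyl group.

Gas phase, electronic energies, barriers from the reactant at its lowest located minimum; the geometries come from B3LYP-D3(BJ)/def2-SVP. This step's barrier is 13.0 kcal/mol at B3LYP-D3(BJ)/def2-SVP and 12.4 kcal/mol at B3LYP-D3(BJ)/def2-TZVP: it moves by -0.6 kcal/mol. Over 66 steps of the class, computed alike, that change has a median of -0.7 kcal/mol; its middle eight tenths run from -1.2 kcal/mol to -0.5 kcal/mol: this step lies inside that span. A next step of this class computed alike: its barrier at B3LYP-D3(BJ)/def2-SVP plus the class's median, give or take 0.5 kcal/mol, is what to expect at B3LYP-D3(BJ)/def2-TZVP: it held in eight of ten or more of these steps. For this step too the sum came within the allowance: 12.3 kcal/mol, 0.1 kcal/mol from its barrier at B3LYP-D3(BJ)/def2-TZVP; with nothing added the two barriers lie 0.6 kcal/mol apart; this step is one of the 66 steps counted.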